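Start with what the drawing of `C[C:9]1=[CH:8][C@H:2](c2ccccc2)[S:7](=O)(=O)[CH2:3]1` can vouch for. Sulfur S7 carries two oxygens and sits between C2 and C3. C2 bears the phenyl group and one hydrogen, and C3 is a methylene end with two hydrogens. The double bond runs from C8, with its one hydrogen, to C9, with its methyl group. The starting molecule has one ring of five atoms.

Which bonds have to change? C2-S7 breaks and C3-S7 breaks. Sulfur dioxide, `O=S=O`, leaves. C8-C9 drops to a single bond, C2-C8 rises to a double bond, and C9-C3 rises to a double bond.

Where, then, is the fork? Both paths begin from the same ring, and both change the same list of bonds. They differ in the alkene left behind: the E-alkene `[CH2:3]=[C:9](C)/[CH:8]=[CH:2]/c1ccccc1` on one path, the Z-alkene `[CH2:3]=[C:9](C)/[CH:8]=[CH:2]\c1ccccc1` on the other. The two names refer to the new double bond C2-C8.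

What should the structures lead one to expect? The forecaster reasoned that the turning of C3 would cost nothing in either direction because C3 carries only hydrogens. The forecaster pictured the phenyl group on C2 swinging outward on the path to the E-alkene. On the path to the Z-alkene the phenyl group would swing inward and, the forecaster mistakenly thought, press toward the hydrogen on C8, when an inward swing in fact takes it toward the C3 methylene end. The forecaster reasoned that this inward motion would also force the phenyl ring out of conjugation with the forming double bond. The forecaster thought that some of the penalty in the Z-alkene product would already be felt at the barrier. The forecaster expected that the E-alkene path would have the lower barrier, and it guessed a size for the gap.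

Unless something else is named, an energy here is an electronic energy at ωB97M-V/def2-TZVP on geometries from B3LYP-D3(BJ)/def2-SVP in the gas phase, and a barrier is counted from the reactant at its lowest located minimum. The blind forecast that the E-alkene path would have the lower barrier holds: the barrier in electronic energy above the reactant at its lowest located minimum at ωB97M-V/def2-TZVP//B3LYP-D3(BJ)/def2-SVP in the gas phase on the Z-alkene path, 35.5 kcal/mol, is higher than that on the E-alkene path, 29.9 kcal/mol. As for the size of the gap, the blind forecast of 4.0 kcal/mol for the gap by which the E-alkene path would lie below the other, both barriers taken in electronic energy above the reactant at its lowest located minimum at ωB97M-V/def2-TZVP//B3LYP-D3(BJ)/def2-SVP in the gas phase, came out 1.6 kcal/mol too small, which counts as a hit.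

What does that leave standing for the two paths themselves? The E-alkene path is favoured over the Z-alkene path, of the paths computed. In figures, the barrier in electronic energy above the reactant at its lowest located minimum at ωB97M-V/def2-TZVP//B3LYP-D3(BJ)/def2-SVP in the gas phase of the Z-alkene path lies 5.6 kcal/mol above that of the E-alkene path.

And what of the far end of each path, the separated molecules? The reaction energy in electronic energy between the separate, relaxed molecules of the two sides at ωB97M-V/def2-TZVP//B3LYP-D3(BJ)/def2-SVP in the gas phase on the Z-alkene path, 20.7 kcal/mol, is higher than that on the E-alkene path, 15.5 kcal/mol.

What are the two carbon-sulfur bonds doing at each saddle point? An energy cannot answer that, and a measure of bonding is needed. The bond orders are of Wiberg's kind, in the IAO basis, at B3LYP-D3(BJ)/def2-SVP. Take one path at a time. C2-S7 has made 64% of its change in bond order at the E-alkene transition state, and C3-S7 has made 38% of its change in bond order. At the E-alkene transition state, C3-S7 is less advanced than C2-S7.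

Is a figure for each bond enough, or is a overall measure wanted too? On average the two breaking bonds stand at 51% of their change in bond order at the E-alkene transition state, and the same structure has a synchronicity of 0.74 at the E-alkene transition state.

The other saddle point must face the same questions. C2-S7 has made 69% of its change in bond order at the Z-alkene transition state, and C3-S7 has made 45% of its change in bond order. C2-S7 is further along than C3-S7 at the Z-alkene transition state. On average the two breaking bonds stand at 57% of their change in bond order at the Z-alkene transition state, and this structure has a synchronicity of 0.79 at the Z-alkene transition state.

What differs once the two are set side by side? Ask bond by bond. For the bond at the carbon with the phenyl group, the share of its change in bond order that C2-S7 has made at the E-alkene transition state, 64%, and that at the Z-alkene transition state, 69%, are about the same. For the bond at the methylene end, the share of its change in bond order that C3-S7 has made at the Z-alkene transition state, 45%, is larger than that at the E-alkene transition state, 38%. Over the two bonds, the mean share of their change in bond order that the two breaking bonds have made at the E-alkene transition state, 51%, is smaller than that at the Z-alkene transition state, 57%.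

Where on the way from reactant to products do the saddle points stand? The transition state is central in both paths.

One doubt remains: does the ordering of the two barriers hang on the energies chosen, or does it appear with the method that supplied the geometries as well? The barrier in electronic energy above the reactant at its lowest located minimum at B3LYP-D3(BJ)/def2-SVP in the gas phase on the Z-alkene path, 20.0 kcal/mol, is higher than that on the E-alkene path, 16.1 kcal/mol.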